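`CC[C:4]#[N+:6][O-:9].CO[C:8]1=[CH:1]CCC1=O`

Bonds to make come before anything else. C4-C8 forms. O9-C1 forms. Nothing is cut outright as drawn. I check the partners. One is `CC[C:4]#[N+:6][O-:9]`, with an ethyl group on C4, a positive formal charge on N6 and a negative one on O9. The other is `CO[C:8]1=[CH:1]CCC1=O`, a ring of five carbons as drawn, with a methoxy group on C8 and a carbonyl carbon next to C8. C1 carries a hydrogen.

Now the bookkeeping. C4-N6 is drawn triple and drops to a double bond. C8-C1 is drawn double and drops to a single bond. The formal charges on N6 and O9 are gone in `CC[C:4]1=[N:6][O:9][C@H:1]2CCC(=O)[C@@:8]12OC`. I trace the reacting atoms: C4, N6, O9, C1, C8, and back to C4. At the saddle point these form a ring of five atoms. Good. The step is clear to me.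

What is open? How high is the barrier of this step? And does one saddle point give one number, or several, when the geometries stay fixed and only the level changes?

I need a convention before I quote anything: unless something else is named, an energy here is an electronic energy at ωB97M-V/def2-TZVP on geometries from B3LYP-D3(BJ)/def2-SVP in the gas phase, and a barrier is counted from the separated molecules. With that fixed, the calculation gives a barrier of 13.2 kcal/mol in electronic energy above the separated molecules at ωB97M-V/def2-TZVP//B3LYP-D3(BJ)/def2-SVP in the gas phase.

That is one reading of this saddle point. Now I keep the geometries and change the level. Side by side, the barrier in electronic energy above the separated molecules in the gas phase, always with the saddle point and the minima on both sides as optimised at B3LYP-D3(BJ)/def2-SVP, comes to 8.2 kcal/mol at B3LYP-D3(BJ)/def2-SVP, 14.3 kcal/mol at ωB97X-D/6-311+G(d,p), 12.3 kcal/mol at ωB97X-D/def2-SVP and 13.2 kcal/mol at ωB97M-V/def2-TZVP.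

Next I take each shift against the geometry's own level. In the same basis, going from B3LYP-D3(BJ)/def2-SVP to ωB97X-D/def2-SVP//B3LYP-D3(BJ)/def2-SVP, in electronic energy in the gas phase, raises the barrier, counted from the separated molecules, by 4.0 kcal/mol. For the other basis, going from B3LYP-D3(BJ)/def2-SVP to ωB97X-D/6-311+G(d,p)//B3LYP-D3(BJ)/def2-SVP, in electronic energy in the gas phase, raises the barrier, counted from the separated molecules, by 6.1 kcal/mol.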